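`C/[N:8]=[C:6](\C(F)(F)F)[N:2]=[N+:7]=[N-:4]`

Start at C6, the carbon at the centre of the reactant. It carries three things: a trifluoromethyl group, the azide group through N2, and a double bond to N8. N8 carries a methyl group and has no other substituent. The azide group is a chain of three nitrogens, N2, N7 and N4, drawn with a positive charge on N7 and a negative charge on N4. The reactant is `C/N=C(/N=[N+]=[N-])C(F)(F)F`, and with its reacting atoms labelled it is `C/[N:8]=[C:6](\C(F)(F)F)[N:2]=[N+:7]=[N-:4]`.

In this drawing, N8 and N4 are not bonded to each other. They are joined through three atoms, C6, N2 and N7, so a bond between them closes a ring. The whole change, in one line, is `C/[N:8]=[C:6](\C(F)(F)F)[N:2]=[N+:7]=[N-:4]>>C[n:8]1[c:6](C(F)(F)F)[n:2][n:7][n:4]1`. One molecule goes in and one comes out, with the same atoms.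

N8-N4 forms in this step, and it is the one new bond of the reaction. No bond breaks as drawn. Write the new ring with localised double bonds: C6-N2 gains double-bond character, and N8-C6 and N2-N7 each drop to a single bond. The formal charges on N7 and N4 are gone.

The product `C[n:8]1[n:4][n:7][n:2][c:6]1C(F)(F)F` holds a five-membered ring of four nitrogens and one carbon. The methyl group stays on N8, now a ring nitrogen between C6 and N4. The trifluoromethyl group stays on C6, the only ring carbon, which lies between N8 and N2. N2, N7 and N4 complete the ring and carry no substituent.

A card of this reaction's class is counted over 34 reactions that we have computed ourselves, each with a path that joins its two ends; each is, as drawn, an azide-tetrazole ring closure; all of them start from an N-methylimidoyl azide. At ωB97M-V/def2-TZVP//B3LYP-D3(BJ)/def2-SVP in the gas phase, all energies are electronic; a barrier counts from the minimum at the reactant end of the path. The card's barriers have a median of 13.8 kcal/mol; eight of ten lie between 13.6 kcal/mol and 14.0 kcal/mol. The card's test on itself: each member is left out in turn and given the median of the others; the mean absolute error is 0.2 kcal/mol, and 100% of the estimates lie within two kcal/mol. Made without this reaction, the estimate is 13.8 kcal/mol. The barrier from the calculation itself is 14.8 kcal/mol. This barrier lies over the upper end of the span in which eight of ten of the card's barriers lie. The estimate missed by 1.0 kcal/mol, too low; that is larger than the card's mean error of 0.2 kcal/mol. At the saddle point, N8-N4: between 2.18 Å and 2.20 Å in eight of ten of the card's reactions, 2.19 Å by the card's estimate, 2.17 Å in the calculation. As judged by how far its bonds have changed, the saddle point is early.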